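Two bonds have to be made in the reaction `Clc1ccc([CH:1]=[N+:5]=[N-:3])cc1.NC(=O)[CH:4]=[CH2:7]>>NC(=O)[C@@H:4]1[N:3]=[N:5][C@H:1](c2ccc(Cl)cc2)[CH2:7]1`, namely C1-C7 and N3-C4. Of the bonds drawn double on the left, C1-N5 drops to a single bond and C7-C4 drops to a single bond. N3 and N5 stand joined by a double bond on both sides of the drawing. C1 is the carbon of the diazo group and bears the chlorophenyl ring and one hydrogen; N5 is the central nitrogen and N3 the terminal one. In the alkene, C4 bears the amide group and C7 is the methylene end, which keeps its two hydrogens. C1 bonds to C7 and N3 bonds to C4, so C1, N5, N3, C4 and C7 close into a five-membered ring in the drawn product. In that ring C1 and C4 each carry four different groups. The amide group and the chlorinated aryl ring are drawn alike on both sides.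

The step drawn here, read from left to right, is a 1,3-dipolar cycloaddition of a diazo compound to an alkene.

The drawing leaves open where the transition state lies on the path and how high it stands. For the energies below, unless something else is named, barriers are counted from the complex of the two partners and given in electronic energy, in the gas phase, at B3LYP-D3(BJ)/def2-SVP. For the bonds, bond orders are Wiberg bond orders in the IAO basis.

The atoms to watch on the path are C1 with C7 and N3 with C4. Once 25% of the stretch of the path in which the bonds change lies behind, the electronic energy at B3LYP-D3(BJ)/def2-SVP in the gas phase has come to 11.0 kcal/mol above the complex of the two partners; C1-C7 measures 2.32 Å (bond order 0.23), N3-C4 measures 2.47 Å (0.14). Where does the transition state lie? The transition state is reached at 38% of the stretch of the path in which the bonds change. How far have the bond changes come there? Judged by how far the bond changes have come at the transition state, 32% on average (under 40% early, over 60% late), the transition state is early; the per cent of the stretch says where it lies on the way, which is another measure. At the transition state the reacting atoms form a ring of five atoms, and the arrangement is s-cis: the oxygen of the non-reacting carbonyl group on C4 lies on the same side of its bond to C4 as the double bond C7-C4.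

How high is that transition state? The calculation gives a barrier that comes to 12.8 kcal/mol above the complex of the two partners, in electronic energy at B3LYP-D3(BJ)/def2-SVP in the gas phase. Beside it stands a barrier that comes to 14.4 kcal/mol above the complex of the two partners, in electronic energy at ωB97M-V/def2-TZVP//B3LYP-D3(BJ)/def2-SVP in the gas phase. The path has a single stage.

The same atom pairs, C1 with C7 and N3 with C4, are the ones to read again. Once 97% of the stretch of the path in which the bonds change lies behind, the electronic energy at B3LYP-D3(BJ)/def2-SVP in the gas phase has come to 18.8 kcal/mol below the complex of the two partners; C1-C7 measures 1.57 Å (bond order 0.96), N3-C4 measures 1.63 Å (0.88). The path goes on beyond the point at 97% of that stretch: the energy there is still 5.5 kcal/mol above the minimum at the product end of the path. For the step as drawn, the calculation finds a reaction energy that comes to -24.3 kcal/mol between the minima at the two ends of the path, in electronic energy at B3LYP-D3(BJ)/def2-SVP in the gas phase. With the geometries unchanged, a better level, ωB97M-V/def2-TZVP, gives this step a reaction energy of -32.3 kcal/mol.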